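`CO[C:4](=[CH2:2])/[CH:7]=[CH:1]/COC/[CH:9]=[CH:8]/C(F)(F)F`

The bonds to be made are C2-C8 and C1-C9, and the reaction as drawn is `CO[C:4](=[CH2:2])/[CH:7]=[CH:1]/COC/[CH:9]=[CH:8]/C(F)(F)F>>CO[C:4]1=[CH:7][C@@H:1]2COC[C@@H:9]2[C@@H:8](C(F)(F)F)[CH2:2]1`. No bond breaks outright: C4-C7 rises to a double bond, and C2-C4, C7-C1 and C8-C9 each drop to a single bond. All six reacting carbons lie in one open chain. At one end stands a unit of four carbons in the sequence C2, C4, C7, C1, with double bonds between C2 and C4 and between C7 and C1. C2 is a methylene end, C4 bears the methoxy group, and C7 and C1 carry one hydrogen each. From C1 a tether of three atoms, a methylene, an oxygen and a second methylene, runs to C9. C9 is double-bonded to C8, and C8 bears the trifluoromethyl group. The tether joins both reacting parts, so the closure of C1-C9 also makes a five-membered ring containing the oxygen. The closure of C2-C8 completes a six-membered ring of carbons, in the sequence C1, C7, C4, C2, C8, C9. The two rings of the product share C1-C9. Among the six reacting carbons the reactant has three double bonds and the product has one, between C4 and C7, with the methoxy group still on C4. The product as drawn has three stereocentres, C1, C9 and C8. The saddle point between these structures has the cis shape, and what remains to ask is how high it lies.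

Each number in a solvent rests on single points at the gas-phase geometries, in electronic energy at B3LYP-D3(BJ)/def2-SVP, and is set against the gas phase; the barrier is counted from the minimum at the reactant end of the path; up to 0.5 kcal/mol counts as about the same. The calculation gives a barrier of 19.3 kcal/mol in the gas phase. In acetonitrile the conductor-like model raises the barrier by 0.3 kcal/mol and SMD raises it by 0.6 kcal/mol: the first counts as about the same as in the gas phase. In toluene the conductor-like model raises the barrier by 0.2 kcal/mol and SMD raises it by 0.3 kcal/mol: both count as about the same as in the gas phase. Acetonitrile and toluene leave the barrier about where the other does, 0.1 kcal/mol apart, both in the conductor-like model. The charges are IAO charges. The labelled atoms are the six carbons C1, C2, C4, C7, C8 and C9 as drawn: at them C2-C8 and C1-C9 form, C4-C7 rises to a double bond, and C2-C4, C7-C1 and C8-C9 each drop to a single bond. At the transition state the labelled atoms bear about as much charge, signs aside, as at the reactant end of the path. In every 100 steps computed alike whose labelled atoms bear about as much charge, signs aside, at the transition state, acetonitrile in the conductor-like model lowers the barrier in 46, raises it in 18 and leaves it about the same in 36: this step belongs to the 36 with about the same barrier; in SMD acetonitrile raises this step's barrier.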